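Which groups sit at the reacting atoms in `F[Si:2](F)(F)[CH2:5]/[CH:8]=[CH:9]/c1ccc(Cl)cc1>>F[Si:2](F)(F)[C@@H:9](c1ccc(Cl)cc1)[CH:8]=[CH2:5]`? On the left, Si2 carries three fluorine atoms and is bonded to C5, a methylene carbon. C5 is joined to C8, and C8 is doubly bonded to C9, which carries a phenyl ring with a chlorine atom para to the point of attachment. The double bond is drawn trans, with C5 and the ring on opposite sides.

As drawn, from left to right, this step is a 1,3-silyl shift of an allylsilane.

What stands on the right? The product `[CH2:5]=[CH:8][C@H:9](c1ccc(Cl)cc1)[Si:2](F)(F)F` is an isomer of the reactant. In it, C9 carries Si2, one hydrogen, the chlorophenyl ring and C8, and C8 is doubly bonded to C5, now a methylene end.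

Which bonds are new and which are gone? Si2-C9 is the new bond, and Si2-C5 is lost, as the silicon passes from C5 to C9. C5-C8 rises to a double bond, and C8-C9 drops to a single bond.

What does this do to the neighbours of the two end carbons? C5 has four neighbours on the left and three on the right. C9 has three on the left and four on the right. All four are different groups, and C9 is drawn as a stereocentre of one defined configuration.

Reaction energies are differences between the reactant and the product, each at its lowest located minimum; one set of geometries, optimised at B3LYP-D3(BJ)/def2-SVP, serves both levels; all energies are electronic energies in the gas phase.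

The reaction energy of this step is 8.5 kcal/mol at B3LYP/def2-SVP, 6.0 kcal/mol at B3LYP-D3(BJ)/def2-SVP, a shift of -2.5 kcal/mol.

Over 227 counted steps of this class, shifts run from -2.8 kcal/mol to -0.7 kcal/mol in eight cases of ten, with a median of -2.0 kcal/mol; this step is among those counted and lies inside that span.

For a further step in this class, take 2.0 kcal/mol off the value at B3LYP/def2-SVP, and the result estimates its reaction energy at B3LYP-D3(BJ)/def2-SVP, with a margin of 1.3 kcal/mol (how far the span above reaches from its median); it is the shift's spread that the margin measures: how near either level comes to the true value is another matter.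

On this step: 8.5 kcal/mol less 2.0 kcal/mol gives 6.5 kcal/mol; the value computed at B3LYP-D3(BJ)/def2-SVP is 6.0 kcal/mol; 0.5 kcal/mol apart, inside the margin.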